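`C[C:7](=O)[N:4](O)[CH2:3][NH2:1]`

What does this step do to its atoms, and what margin do I keep on the barrier of a further step of its kind?

Start with the ring of four atoms in which the bonds change at the saddle point, N1, C3, N4 and C7, in the reaction `C[C:7](=O)[N:4](O)[CH2:3][NH2:1]>>O[N:4]=[CH2:3].C[C:7](=O)[NH2:1]`. The class of this step gathers steps that start from one molecule, drawn from a public data set and recomputed at one level, in each of which, as here, a carbon-nitrogen bond forms, two carbon-nitrogen bonds break and a carbon-nitrogen single bond becomes a double bond. The sorting looks at the changing bonds and at which of them share an atom, at nothing beyond in the molecule; the members hold up to 10 non-hydrogen atoms.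

Now to your molecule, `C[C:7](=O)[N:4](O)[CH2:3][NH2:1]`. It is a hydroxamic acid built on an acetyl group, and it helps to take its atoms one at a time. C7 is the carbonyl carbon: it bears the methyl group and the carbonyl oxygen, and a single bond joins it to N4. N4 has three bonds, to C7, to C3 and to its hydroxyl oxygen. C3 is a methylene carbon with two hydrogens, standing between N4 and N1. N1 is the end of the chain, an amino nitrogen with two hydrogens and a single bond to C3.

Four bonds change around the ring. C7-N1 forms, and C3-N1 breaks. N4-C7 breaks as well. C3-N4 rises to a double bond.

One molecule has become two. One is acetamide, `C[C:7]([NH2:1])=O`, whose nitrogen N1 now bears C7 and two hydrogens. The other is formaldoxime, `[CH2:3]=[N:4]O`, with N4 bearing the hydroxyl oxygen and C3 two hydrogens at the ends of the new double bond.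

B3LYP-D3(BJ)/def2-SVP for energies, geometries and harmonic frequencies alike, an ideal gas at 298.15 K and 1 atm; in this class one molecule passes through the saddle point, and barriers count from the minimum at the reactant end of the path. A free energy of activation holds more than the electronic barrier: the changes in zero-point energy and thermal enthalpy, and the entropy change times minus the temperature. In free energy the barrier of this step reads 54.8 kcal/mol, in electronic energy 56.6 kcal/mol: they differ by the correction, -1.8 kcal/mol. Over 156 counted steps of the class: a median correction of -1.9 kcal/mol, -3.6 kcal/mol to -0.6 kcal/mol for four in five; this step's correction lies inside that range. To estimate a further step of this class, take 1.9 kcal/mol off its electronic barrier and expect to be within 1.7 kcal/mol, as for at least four in five counted steps. Here: 56.6 kcal/mol less 1.9 kcal/mol leaves 54.7 kcal/mol, against 54.8 kcal/mol computed: 0.1 kcal/mol apart, inside the margin.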